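At the transition state of this step, how far has the one new carbon-carbon bond come? The step as drawn is `C/[C:5](C(=[OH+])[CH:3]=[CH2:7])=[CH:2]\C(F)(F)F>>C[C:5]1=C(O)[CH+:3][CH2:7][C@@H:2]1C(F)(F)F`. As drawn, from left to right, this step is a Nazarov cyclisation.

On the left, C5 carries a methyl group and is double-bonded to C2, which carries the trifluoromethyl group. C5 is also joined to the carbon of the protonated carbonyl group, and that carbon bears C3, which is double-bonded to the methylene end C7. The positive charge is drawn on the oxygen. On the right, the oxygen is a neutral hydroxyl group, the drawn positive charge stands on C3, and the hydroxyl-bearing carbon is double-bonded to C5. The drawn product has a five-membered ring. C7-C2 is the one bond that forms. C7-C3 drops to a single bond, and C5-C2 drops to a single bond.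

Several questions are open. What charges do the two carbons that must meet carry, and do these shift on the way to the transition state? How long is the forming bond there, and what has become of the two double bonds? Do the bonds change in a single movement or in separate stages?

Bond orders are Wiberg bond orders in the IAO basis and charges are IAO charges, at B3LYP-D3(BJ)/def2-SVP. The starting cation has -0.13 e on C7 at the reactant end of the path and -0.10 e on C2. Next to these stand -0.15 e on C7 at the transition state and -0.11 e on C2. The optimised saddle structure has C7-C2 at 2.20 Å, against C7-C2 at 1.54 Å at the product end of the path. The same structure shows a bond order of 0.37 for C7-C2 at the transition state, beside a bond order of 1.46 for C7-C3 and a bond order of 1.43 for C5-C2. C7-C2 has covered 35% of the way to its product bond order. The transition state is early, and along the path the bonds change in one stage.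

How high is the climb to this point, and where does the step end? Unless something else is named, an energy here is an electronic energy at ωB97M-V/def2-TZVP on geometries from B3LYP-D3(BJ)/def2-SVP in the gas phase, and a barrier is counted from the minimum at the reactant end of the path. The calculation gives the cation a 13.6 kcal/mol barrier in electronic energy above the minimum at the reactant end of the path at ωB97M-V/def2-TZVP//B3LYP-D3(BJ)/def2-SVP in the gas phase. Across the whole step, the computed result is a reaction energy in electronic energy between the minima at the two ends of the path at ωB97M-V/def2-TZVP//B3LYP-D3(BJ)/def2-SVP in the gas phase that comes to -17.3 kcal/mol.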